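The forecaster thought the ring in the reaction `C[C@:3]1(c2ccc(C#N)cc2)[CH:9]=[CH:7][CH2:4][S:8]1(=O)=O>>C/[C:3](c1ccc(C#N)cc1)=[CH:9]\[CH:7]=[CH2:4].O=[S:8]=O` was lopsided. Anyone planning this step would begin with the same drawing, so read it atom by atom. S8 carries two oxygens and sits in the ring between C3 and C4. C3 bears a methyl group and a para-cyanophenyl group, and C4 is a plain methylene. C9 and C7 are the two ring carbons joined by the double bond. To the right of the arrow stand an open chain and sulfur dioxide. The chain keeps the methyl and aryl groups on C3, and C4 ends up as its terminal methylene. The step drawn here, read from left to right, is a cheletropic loss of sulfur dioxide from a 3-sulfolene to a diene. C3-S8 and C4-S8 break in the same step. C3-C9 rises to a double bond, C7-C4 rises to a double bond, and C9-C7 drops to a single bond.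

The forecaster reasoned that the quaternary C3 made C3-S8 the weaker bond. It expected the new double bond at C3 to draw on conjugation with the aryl ring. The forecaster thought the cyano group too remote to change much. The forecaster expected C3-S8 to be stretched beyond C4-S8 at the transition state, since C3 should carry the developing radical or allylic character better. The forecaster pictured both bonds as clearly longer than normal carbon-sulfur bonds at that point. The forecaster reasoned that the substituted C3 should lower the barrier. The forecaster judged the transition state central, since the diene should be only partly flattened and sulfur dioxide should not yet be free.

A synthetic chemist wants three things from the calculation: how long the two bonds get, how high the climb is, and where the top of the climb sits. Begin with the two carbon-sulfur bonds in the starting ring. The optimised reactant has C3-S8 measuring 1.92 Å at the reactant end of the path and C4-S8 measuring 1.84 Å. The path then crosses a saddle point with a single imaginary frequency of 312i cm-1. Along the path the bonds change in one stage.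

How long are the two bonds when the molecule stands on that saddle point? The structure there has C3-S8 measuring 2.45 Å at the transition state. The forecast of 2.60 Å for C3-S8 is 0.15 Å longer than the calculated value and counts as a hit. Turning to the methylene side, the same structure has C4-S8 measuring 2.29 Å. The forecast of 2.30 Å for C4-S8 is 0.01 Å longer than the calculated value and counts as a hit. Put side by side, C3-S8 at the transition state, 2.45 Å, is longer than C4-S8, 2.29 Å. How is the stretching shared out in the motion over the saddle point? C3-S8 makes up 26% of the stretching of the two breaking bonds in the imaginary mode, and C4-S8 makes up 74% of the stretching of the two breaking bonds in the imaginary mode.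

Next comes the cost of getting up there. A word on the energies to start with: what follows is free energy (harmonic, 1 M) at ωB97M-V/def2-TZVP on geometries from B3LYP-D3(BJ)/def2-SVP in the gas phase wherever nothing else is named, with each barrier counted from the minimum at the reactant end of the path. What does a surrounding continuum do to the climb? Going from the gas phase to the SMD (solvation model based on density) continuum model of acetonitrile at B3LYP-D3(BJ)/def2-SVP, in electronic energy, raises the barrier, counted from the reactant at its lowest located minimum, by 1.1 kcal/mol. Going from the gas phase to the SMD (solvation model based on density) continuum model of toluene at B3LYP-D3(BJ)/def2-SVP, in electronic energy, moves the barrier, counted from the reactant at its lowest located minimum, by 0.4 kcal/mol, which counts as about the same. Now the free-energy climb itself, method by method. On the geometries optimised at B3LYP-D3(BJ)/def2-SVP, the saddle point's and those of the minima on both sides, the barrier in free energy (harmonic, 1 M) above the minimum at the reactant end of the path in the gas phase comes to 15.3 kcal/mol at B3LYP-D3(BJ)/def2-SVP, 19.3 kcal/mol at B3LYP-D3(BJ)/def2-TZVP, 24.4 kcal/mol at M06-2X/6-311+G(d,p), 29.1 kcal/mol at ωB97X-D/def2-TZVP and 29.9 kcal/mol at ωB97M-V/def2-TZVP. For that closing figure, the blind forecast of 30.0 kcal/mol for the barrier in free energy (harmonic, 1 M) above the minimum at the reactant end of the path at ωB97M-V/def2-TZVP//B3LYP-D3(BJ)/def2-SVP in the gas phase lies 0.1 kcal/mol over the calculated value and counts as a hit. What of the far end of the path? The step as a whole comes with a reaction energy in free energy (harmonic, 1 M) between the minima at the two ends of the path at ωB97M-V/def2-TZVP//B3LYP-D3(BJ)/def2-SVP in the gas phase that comes to 5.8 kcal/mol.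

The third question needs one more convention: by bond order is meant the Wiberg bond order in the IAO basis, by charge the IAO charge, at B3LYP-D3(BJ)/def2-SVP. The two breaking bonds stand at C3-S8 with a bond order of 0.25 at the transition state and C4-S8 with a bond order of 0.36. Along the carbon chain, the same structure has C3-C9 with a bond order of 1.30, C7-C4 with a bond order of 1.36 and C9-C7 with a bond order of 1.52. Sulfur is worth a look as well, with the starting ring beside the saddle point. The calculation has 1.86 e on S8 at the reactant end of the path and then 1.48 e on S8 at the transition state. At the substituted carbon the pair is -0.13 e on C3 at the reactant end of the path and then 0.00 e on C3 at the transition state. At the methylene carbon it is -0.44 e on C4 at the reactant end of the path and then -0.33 e on C4 at the transition state. Back to the bonds. C3-S8 has made 64% of its change in bond order, and C4-S8 has made 53% of its change in bond order. The two breaking bonds have made 58% of their change in bond order on average. The pair of breaking bonds has a synchronicity of 0.90 at the transition state. On the position of the saddle point along the path, the blind forecast that the transition state would be central holds: the transition state is central.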